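In `CN[CH:6]([CH:2]=O)[CH:7]=[CH2:5]>>CN/[CH:6]=[CH:7]/[CH2:5][CH:2]=O` I have to make C5-C2 and break C2-C6. C6-C7 rises to a double bond. C5-C7 drops to a single bond. C2 is the formyl carbon. It starts on C6, which also carries the methylamino group, and it ends on C5, the terminal carbon of the vinyl group. So the formyl group moves across a chain of three carbons: C6, C7, C5. The methylamino group stays on C6. The carbon-oxygen double bond stays as drawn. That is my whole bond list.

At the saddle point the reacting atoms form a ring of four atoms: C2, C6, C7 and C5. That saddle point and the minima on both sides were optimised at B3LYP-D3(BJ)/def2-SVP. Every other level here is a single point on those geometries.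

Now I ask what is open. How high is the barrier for this move? What reaction energy goes with it? How far does each number differ from level to level?

I fix the convention now: the level is B3LYP-D3(BJ)/def2-SVP in the gas phase and the energies are given in electronic energy, unless something else is named; a barrier is counted from the minimum at the reactant end of the path. The calculation finds a barrier of 58.4 kcal/mol in electronic energy above the minimum at the reactant end of the path at B3LYP-D3(BJ)/def2-SVP in the gas phase for the move of the formyl group. The product `CN/C=C/CC=O` comes with a reaction energy in electronic energy between the minima at the two ends of the path at B3LYP-D3(BJ)/def2-SVP in the gas phase that comes to -11.0 kcal/mol.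

I take the single points one at a time. I start with the level that shares its basis set with the geometry's own. This single point gives a barrier of 58.2 kcal/mol in electronic energy above the minimum at the reactant end of the path at B3LYP/def2-SVP//B3LYP-D3(BJ)/def2-SVP in the gas phase. For the two ends it has a reaction energy in electronic energy between the minima at the two ends of the path at B3LYP/def2-SVP//B3LYP-D3(BJ)/def2-SVP in the gas phase that comes to -12.2 kcal/mol. Going from B3LYP-D3(BJ)/def2-SVP to B3LYP/def2-SVP//B3LYP-D3(BJ)/def2-SVP, in electronic energy in the gas phase, moves the barrier, counted from the minimum at the reactant end of the path, by 0.2 kcal/mol, which counts as about the same.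

Now the two levels with the other basis set. What barrier does the first of them carry? It comes out as a barrier of 60.4 kcal/mol in electronic energy above the minimum at the reactant end of the path at M06-2X/def2-TZVP//B3LYP-D3(BJ)/def2-SVP in the gas phase. Beside it stands a reaction energy in electronic energy between the minima at the two ends of the path at M06-2X/def2-TZVP//B3LYP-D3(BJ)/def2-SVP in the gas phase that comes to -10.1 kcal/mol. Going from B3LYP-D3(BJ)/def2-SVP to M06-2X/def2-TZVP//B3LYP-D3(BJ)/def2-SVP, in electronic energy in the gas phase, raises the barrier, counted from the minimum at the reactant end of the path, by 2.0 kcal/mol.

One level remains. Its single point carries a barrier of 62.5 kcal/mol in electronic energy above the minimum at the reactant end of the path at ωB97M-V/def2-TZVP//B3LYP-D3(BJ)/def2-SVP in the gas phase. For the two ends I have a reaction energy in electronic energy between the minima at the two ends of the path at ωB97M-V/def2-TZVP//B3LYP-D3(BJ)/def2-SVP in the gas phase that comes to -9.5 kcal/mol. Going from B3LYP-D3(BJ)/def2-SVP to ωB97M-V/def2-TZVP//B3LYP-D3(BJ)/def2-SVP, in electronic energy in the gas phase, raises the barrier, counted from the minimum at the reactant end of the path, by 4.1 kcal/mol.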